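The bonds to make and to give up carry their atom labels in the reaction as drawn: `C(OC[CH:3]=[CH2:5])/[CH:7]=[CH:9]/[CH:8]=[CH2:1]>>C1OC[C@H:3]2[C@@H:7]1[CH:9]=[CH:8][CH2:1][CH2:5]2`. As drawn, from left to right, this step is an intramolecular Diels-Alder reaction.

Two new bonds have to be made, C1-C5 and C7-C3. The starting material is a single open chain that holds both reacting parts. At one end sits the diene, four carbons in a row: C7, C9, C8 and C1, with a double bond between C7 and C9, a second double bond between C8 and C1, and the single bond C8-C9 in the middle. C1 is a bare methylene end with two hydrogens. C7 bears one hydrogen and the tether. At the other end sits a plain alkene, C3 and C5. C5 is again a methylene end, and C3 bears one hydrogen and the tether. The tether is three atoms long: a methylene group, an oxygen and a second methylene group, so the chain is an ether. Beyond these atoms it carries only hydrogens.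

C1-C5 forms between the two methylene ends. C7-C3 forms between the two carbons that hold the tether. C5-C3 drops to a single bond, C9-C7 drops to a single bond, C1-C8 drops to a single bond, and C8-C9 rises to a double bond.

New in the product are two fused rings sharing C3 and C7: a six-membered all-carbon ring and a five-membered ring that holds the oxygen. C3 and C7 each bear one hydrogen and are now stereocentres, and C1 and C5 are ring methylene groups.

The geometries come from B3LYP-D3(BJ)/def2-SVP; the barriers, electronic energies in the gas phase, count from the reactant at its lowest located minimum. 25.0 kcal/mol at M06-2X/def2-TZVP, 25.3 kcal/mol at ωB97M-V/def2-TZVP: this step's barrier moves by +0.3 kcal/mol between the two. The class's own record, 329 steps computed alike: a median move of +0.2 kcal/mol, eight of ten from -0.2 kcal/mol to +0.7 kcal/mol: this step lies inside that span. The class's median move, +0.2 kcal/mol, is small: what counts on a next step of this class computed alike is the allowance: the barrier at M06-2X/def2-TZVP with the median added came within 0.5 kcal/mol of the barrier at ωB97M-V/def2-TZVP in eight of ten or more of these steps. On this step itself 25.0 kcal/mol with the median added gives 25.2 kcal/mol, 0.1 kcal/mol from the 25.3 kcal/mol at ωB97M-V/def2-TZVP: within that allowance.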